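`[CoH:4]<-1(<-[P:5](C)(C)C)(<-[CH:3]([C@@H](CCC(=O)N2CCC(CC2)C(=O)OC)N)=[CH2:1]1)(<-[C-]#[O+])<-[C-]#[O+]`

Next to the metal Co4 sit the hydride H4 and the terminal alkene C3-C1, held side-on. C3 carries a stereocentre with a free amine, and the chain from that carbon ends in an amide of a piperidine ring, which bears a methyl ester. The step reads `[CoH:4]<-1(<-[P:5](C)(C)C)(<-[CH:3]([C@@H](CCC(=O)N2CCC(CC2)C(=O)OC)N)=[CH2:1]1)(<-[C-]#[O+])<-[C-]#[O+]>>[Co:4](<-[P:5](C)(C)C)([C@@H:3]([CH3:1])[C@H](N)CCC(N1CCC(C(OC)=O)CC1)=O)(<-[C-]#[O+])<-[C-]#[O+]`. The ligands of Co4 at the start include trimethylphosphine and two carbon monoxide ligands. The step is an insertion of an alkene into a cobalt-hydrogen bond that gives the branched alkyl. C1-H4 forms while Co4-H4 and Co4-C1 turn into an agostic contact. At the end C3 sits on Co4 with C1 as its methyl group. Though it is not drawn, at the end H4 and C1 are still held by Co4, an agostic contact. On Co4, P5 starts beside H4, and at the end it still stands beside H4. The origin of both geometries and energies is a neural network potential, OrbMol v2; OrbMol v2 was fitted to ωB97M-V/def2-TZVPD, and a small network taught at that level on similar steps corrected energies and geometries alike. At the start the alkene is already lined up with the bond from Co4 to H4.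

The forecaster had the structures, the type of step, the method and a remark on the start, and no number. The forecaster judged the start a crowded, electron-rich cobalt hydride that needed little reorganisation, with H4 sliding onto C1 as C3 stayed on the metal. It reasoned that hydrogen migration on cobalt runs easily, as the bond to hydrogen is weak and the spherical orbital of hydrogen keeps bonding to both partners at the saddle point. It expected the carbonyls to withdraw electron density and ready the hydrogen and the alkene to combine, while the donating phosphine P5 strengthened back-donation to the alkene and raised the barrier a little. It reasoned further that the bulky side chain on C3 pressed against the phosphine and the carbonyls as C3 became a secondary alkyl, adding some strain to a barrier it still judged modest. For the end, the forecaster pictured an electron-deficient alkyl partly repaid by a weak side-on contact from the new methyl group, and it judged the step mildly downhill, with crowding and the unsaturated metal limiting the gain. It placed the saddle point fairly early, with the hydrogen still held mainly by the metal.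

Counting starts at the first minimum, with gas-phase electronic energy. The step takes a climb of 4.3 kcal/mol to the saddle point. A single initial conformer underlies the barrier. On the barrier the forecaster offered 8.0 kcal/mol, which is 3.7 kcal/mol too high. The end lies 3.6 kcal/mol below the start, leaving a barrier that comes to 7.9 kcal/mol for the way back. The guess of -6.0 kcal/mol for the end minus the start came out 2.4 kcal/mol too low.

How far has H4 travelled at the transition state? C1-H4 is 1.61 Å at the saddle and 1.17 Å in the second minimum, and on C1-H4 at the saddle the forecaster named 1.68 Å, which is 0.07 Å too long. At the saddle point Co4-H4 is 1.50 Å; it is 1.48 Å in the first minimum and 1.74 Å in the second minimum. For Co4-H4 at the transition state the guess stood at 1.53 Å, 0.03 Å too long. Co4-C1 stands at 2.11 Å at the transition state, against 2.20 Å in the first minimum and 2.19 Å in the second minimum. C3-C1 reads 1.40 Å at the transition state, against 1.36 Å in the first minimum and 1.50 Å in the second minimum, while Co4-C3 runs from 2.07 Å in the transition state to 1.96 Å in the second minimum. Co4-P5 goes from 2.17 Å through 2.20 Å at the saddle to 2.24 Å. At the transition state the angle C3-Co4-H4 comes to 88°, and the angle Co4-H4-C1 is 86° at the saddle point.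

All three points were computed with paired spins, as a singlet, and zero-point energy is left out of the electronic energies, and a hydrogen moves in this step. Forms with the ligands rearranged were not computed, and no other reactive group of the molecule was tested. Just this step of the cycle was computed. The calculation did not choose which carbon ends on cobalt; the drawing set it.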